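`CCCCNC(=O)C(C)(C)[OH:5].Cn1cc[n+:4]([C:8](C)=O)c1.CC(=O)[O-:9]`

Which oxygen holds the hydrogen H5 at the transition state of this step, O5 or O9?

The step is drawn as `CCCCNC(=O)C(C)(C)[OH:5].Cn1cc[n+:4]([C:8](C)=O)c1.CC(=O)[O-:9]>>CCCCNC(=O)C(C)(C)[O:5][C:8](C)=O.CC(=O)[OH:9].Cn1cc[n:4]c1`. What happens here is an acyl transfer from an acyl imidazolium ion to an alcohol, with a carboxylate taking the proton.

Read the drawn structures atom by atom. In the substrate, O5 is the hydroxyl oxygen and bears H5; its carbon carries two methyl groups and the amide carbonyl group. In the acetyl methylimidazolium, C8 is the carbonyl carbon of the acetyl group, bonded to the ring atom N4, and N4 bears the formal positive charge. In the acetate, O9 carries the formal negative charge.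

Across the arrow, O5-C8 and H5-O9 form, while C8-N4 and O5-H5 break. On the product side, O5 is the ester oxygen, O9 bears the former H5 in the acetic acid, and N4 is a neutral ring nitrogen. What does the saddle point look like around H5, and what does it look like around C8?

For what comes next, the bond orders are Wiberg's, by GFN2-xTB.

Take the hydrogen. Its bonds on the two sides of the step are O5-H5 at 1.01 Å at the path's start and H5-O9 at 0.98 Å at the end of the path. The saddle point has an O5-H5 distance of 1.23 Å at the saddle and H5-O9 at 1.19 Å in the transition state. The same structure carries a bond order of 0.38 for O5-H5 and a bond order of 0.45 for H5-O9.

Now the carbon: what has become of its bond to the ring, and of its contact with the hydroxyl oxygen? On the two sides of the step, the calculation returns C8-N4 of length 1.45 Å at the reactant end and O5-C8 at 1.36 Å at the path's end. The transition state holds C8-N4 at 1.51 Å at the saddle point and O5-C8 at 1.95 Å at the saddle. Alongside these stand a bond order of 0.84 for C8-N4 and a bond order of 0.35 for O5-C8.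

How high is the step, and where does it finish? The origin of energies and structures is OrbMol v2, which is a neural network potential. The potential was fitted to ωB97M-V/def2-TZVPD. The electronic energies were corrected by a small network trained on like steps at the potential's target DFT level. Here, gas-phase electronic energy is meant, counted from the reactant-side minimum; in that minimum the molecules lie together as a single complex. The calculation finds an activation barrier of 9.8 kcal/mol. The step closes with an energy of reaction of -21.3 kcal/mol between the minima at either end, with the products still together as one complex. A single conformer and arrangement of the partners was followed, and a lower one may exist. Zero-point energy is left out of the electronic energies, and a hydrogen moves in this step. The drawing leaves out a hydrogen bond from a hydrogen on nitrogen of the substrate that stays on its atom to a carbonyl oxygen of the acetyl methylimidazolium (one bond from C8), present at the start and at the transition state. Not drawn is a hydrogen bond at the end, from a hydrogen on nitrogen that stays on its atom to N4. A hydrogen bond that is not drawn joins the same hydrogen on nitrogen of the substrate that stays on its atom to O5 at the start. The path ends with the imidazole off the carbon, and a shallow adduct in between cannot be ruled out at the reference level.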